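`O=[S@@:2]1[CH2:8][CH:1]=[CH:3][CH2:4][O:7]1`

What comes apart in this ring, and what stands on each side of the step?

Start with the groups at the reacting atoms as drawn: S2 carries a doubly bonded oxygen outside the ring, O7 links S2 to the methylene C4, and the methylene C8 stands between S2 and the alkene carbon C1. The whole step reads `O=[S@@:2]1[CH2:8][CH:1]=[CH:3][CH2:4][O:7]1>>O=[S:2]=[O:7].[CH2:8]=[CH:1][CH:3]=[CH2:4]`. As drawn, from left to right, this step is a retro-hetero-Diels-Alder loss of sulfur dioxide from a sultine to a diene.

On the left stands `O=[S@@:2]1[CH2:8][CH:1]=[CH:3][CH2:4][O:7]1`, a six-membered ring of S2, C8, C1, C3, C4 and O7, with a double bond between C1 and C3 and a stereocentre at S2. On the right stand two separate molecules: `O=[S:2]=[O:7]`, in which S2 holds two doubly bonded oxygens, and `[CH2:8]=[CH:1][CH:3]=[CH2:4]`, an open chain of four carbons running C8, C1, C3, C4. C8-S2 and C4-O7 break. No two atoms that stood apart on the left are bonded on the right. C8-C1 rises to a double bond, and C3-C4 rises to a double bond. C1-C3 drops to a single bond. O7-S2 rises to a double bond.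

A reaction energy is the difference between the separate, relaxed molecules of the two sides; the geometries come from B3LYP-D3(BJ)/def2-SVP and stay the same at both levels; all energies are electronic energies in the gas phase. From M06-2X/def2-TZVP to ωB97M-V/def2-TZVP this step's reaction energy goes from 11.5 kcal/mol to 8.8 kcal/mol, a shift of -2.7 kcal/mol. Over 326 counted steps of this class, the shift has a median of -2.0 kcal/mol, eight of ten from -2.5 kcal/mol to -1.1 kcal/mol; this step is among those counted and lies under that span. For a further step in this class, take 2.0 kcal/mol off the value at M06-2X/def2-TZVP, and the result estimates that step's reaction energy at ωB97M-V/def2-TZVP, give or take 0.9 kcal/mol, that span's farthest reach from its median; what the margin covers is the shift's spread among the counted steps, not the error of either level. Worked on this step, 11.5 kcal/mol less 2.0 kcal/mol makes 9.5 kcal/mol; at ωB97M-V/def2-TZVP the calculation gives 8.8 kcal/mol, a gap of 0.7 kcal/mol, inside the margin; a step beyond the span's end nearer the median can still lie inside the margin, which is the span's longer side.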